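Boron carries two methyl groups and a methylene carbon, and two carbons along from that methylene stands a benzene ring with a cyano group at its para position: `C[B:3](C)[CH2:4]/[CH:9]=[CH:8]\c1ccc(C#N)cc1>>C[B:3](C)[C@@H:8](c1ccc(C#N)cc1)[CH:9]=[CH2:4]`. As drawn, from left to right, this step is a 1,3-borotropic shift of an allylboron compound.

Start with the reactant. B3 has three bonds, all to carbon: two to methyl groups and one to C4. It bears no formal charge. C4 is a methylene carbon with two hydrogens, and its other neighbour is C9. C9 bears one hydrogen and is joined by a double bond to C8. C8 bears one hydrogen and the benzene ring. The double bond is drawn cis, with C4 and the ring on the same side of it. The cyano group stands on the ring carbon opposite the one attached to C8.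

Reading across the arrow, four bonds change among these four atoms. B3-C8 forms. B3-C4 breaks. C4-C9 rises to a double bond. C9-C8 drops to a single bond. The two methyl groups stay on B3, and the ring with its cyano group stays on C8; neither appears among the bonds that change. No hydrogen moves, nothing enters or leaves, and reactant and product are isomers.

What is new in the product is a terminal vinyl group, made up of C9 and C4, on C8. C8 now bears four different groups: B3, C9, the ring and a hydrogen. It is a stereocentre, drawn with one definite configuration, and B3 has C8 as its third carbon neighbour.

Both barriers are electronic energies in the gas phase, counted from the reactant at its lowest located minimum, on geometries from B3LYP-D3(BJ)/def2-SVP. The barrier of this step: 12.2 kcal/mol at M06-2X/def2-TZVP; 13.8 kcal/mol at ωB97M-V/def2-TZVP; the move, +1.6 kcal/mol. Its class, 47 steps computed alike, has a median of +1.5 kcal/mol for that change, with eight of ten from +1.2 kcal/mol to +1.7 kcal/mol: this step lies inside that span. In eight of ten or more of these steps the class's median, added to the barrier at M06-2X/def2-TZVP, gave the barrier at ωB97M-V/def2-TZVP to within 0.3 kcal/mol: on a next step of the class computed alike allow for that much. On this step itself 12.2 kcal/mol with the median added gives 13.7 kcal/mol, 0.1 kcal/mol from the 13.8 kcal/mol at ωB97M-V/def2-TZVP: within that allowance.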